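What barrier does this step have at two levels of theory, where does that place it among the steps of its class, and what is to be allowed for on a next step of the class? In the reactant `C[O:2][C:8]1(N)C[N:3](C)[CH:9]1C`, C8 bears a methoxy group through O2 and an amino group, C9 next to it bears a methyl group and a hydrogen, and N3 bears a methyl group; the product is `C[O:2][CH:9](C)[C:8]1(N)C[N:3]1C`. The steps of one class all share one pattern of changing bonds between the same elements; in this step a carbon-nitrogen bond forms, a carbon-oxygen bond forms, a carbon-nitrogen bond breaks and a carbon-oxygen bond breaks; the members are steps that start from one molecule, taken from two public data sets and computed anew. The sorting looks at the changing bonds and at which of them share an atom, at nothing beyond in the molecule; the members hold up to 10 non-hydrogen atoms. The ring of the reactant has four atoms: C8, a methylene carbon, N3 and C9. Two bonds break: C8-O2, which joins the methoxy oxygen to C8, is lost, and C9-N3 breaks and opens that ring. Two bonds form: the new bond C8-N3 closes a three-membered ring of C8, the methylene carbon and N3, with C8 bearing N3 in place of O2, and the new bond C9-O2 leaves C9 outside that ring, bearing O2 in place of N3. At the saddle point the reacting atoms C8, N3, C9 and O2 form a ring of four atoms. Counted from the minimum at the reactant end of the path: electronic energies, gas phase, geometries from B3LYP-D3(BJ)/def2-SVP throughout. At B3LYP-D3(BJ)/def2-SVP this step's barrier is 73.8 kcal/mol, at ωB97M-V/def2-TZVP 79.9 kcal/mol: a move by +6.1 kcal/mol. Among the 107 steps of its class computed alike the median move is +1.4 kcal/mol; between -1.9 kcal/mol and +6.9 kcal/mol lie eight of ten: this step lies inside that span. Here the allowance outweighs the class's median move, +1.4 kcal/mol; what carries over to a next step computed alike is the barrier at B3LYP-D3(BJ)/def2-SVP plus the class's median, with an allowance of 5.5 kcal/mol, as an estimate of the barrier at ωB97M-V/def2-TZVP: eight of ten or more of the counted steps lay inside. Taken as it is, this step's barrier at B3LYP-D3(BJ)/def2-SVP misses the one at ωB97M-V/def2-TZVP by 6.1 kcal/mol; the class's median added gives a sum of 75.2 kcal/mol, 4.7 kcal/mol away: within the allowance. This step is one of the 107 steps counted.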